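Reacting atoms and what sits on them, straight from the drawing: `C[CH:8]([CH3:3])[Se@:5](c1ccc(C#N)cc1)=[O:2]>>C[CH:8]=[CH2:3].N#Cc1ccc([Se:5][OH:2])cc1`. The step drawn here, read from left to right, is a selenoxide syn elimination. Se5 of the selenoxide carries three groups: the doubly bonded O2, an aryl ring with a cyano group para to selenium, and an isopropyl group attached through C8. Se5 is drawn as a stereocentre. C8 holds one hydrogen, a methyl group and C3. C3 is the other methyl carbon, and H3 is one of its three hydrogens. H3 passes from C3 to O2: H3-C3 breaks and H3-O2 forms. C8-Se5 breaks in the same step, which takes the isopropyl carbons off selenium. C3-C8 rises to a double bond. Two molecules come out. One is propene, `[CH2:3]=[CH:8]C`, with C3 as its methylene end and C8 bearing the methyl group. The other is the selenenic acid `N#Cc1ccc([Se:5][OH:2])cc1`, in which Se5 is bonded to the aryl ring and singly to O2, and O2 bears the former H3. The structures are the gas-phase ones throughout, and a solvent model is laid on them in single-point calculations; barriers are told in electronic energy, at B3LYP-D3(BJ)/def2-SVP; the zero of every barrier is the reactant at its lowest located minimum. For this step the calculation gives a barrier of 19.0 kcal/mol in a conductor-like polarizable continuum model of acetonitrile and of 18.7 kcal/mol in the SMD (solvation model based on density) continuum model of acetonitrile; the shift with the change of model is -0.3 kcal/mol. In the class as counted, 148 steps, the same change of model shifts the barrier by -0.4 kcal/mol in the median, and by -0.7 kcal/mol to -0.1 kcal/mol in eight of ten; this step, itself not counted, lies within that span. When a further step of the class is taken up, the class's rule gives that step's barrier in the SMD model of acetonitrile as the one in the conductor-like model of acetonitrile less 0.4 kcal/mol, in most cases within 0.3 kcal/mol, the farthest that the span runs from its median; what the margin covers is the shift's spread among the counted steps, not a model's error; at 0.3 kcal/mol the margin is over half of the median's 0.4 kcal/mol: the rule says which way the barrier shifts rather than how far. On the present step 19.0 kcal/mol less 0.4 kcal/mol comes out at 18.6 kcal/mol, and the calculation in the SMD model of acetonitrile has 18.7 kcal/mol; the gap, 0.1 kcal/mol, lies inside the margin; with nothing taken off the gap would be 0.3 kcal/mol.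

How often such an estimate holds was counted on some computed cases of the class; for further cases it may hold less often.

On the same geometries the more reliable ωB97M-V/def2-TZVP puts this step's gas-phase barrier 8.3 kcal/mol higher than B3LYP-D3(BJ)/def2-SVP does.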